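In `CC(C)(C)c1ccc[nH]c1=O` a tert-butyl group stands on a ring carbon, and the neighbouring ring atom is a carbonyl carbon. The same skeleton returns in `O=c1[nH]cccc1C(F)(F)F`, `CC(=O)c1ccc[nH]c1=O`, `COc1ccc[nH]c1=O` and `O=c1[nH]cccc1[N+](=O)[O-]`, where that ring carbon bears a trifluoromethyl, an acetyl, a methoxy and a nitro group, in this order. Each of the five molecules has a six-membered ring of five carbons and one nitrogen, and the nitrogen carries a hydrogen and is bonded to the carbonyl carbon. The partner in every case is a single molecule of water, `O`. As a labelled reaction the tert-butyl member is drawn `CC(C)(C)c1ccc[nH:3][c:6]1=[O:1].[OH2:2]>>CC(C)(C)c1ccc[n:3][c:6]1[OH:1].[OH2:2]`, and the other four members use the same labels at the reacting atoms.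

On the left of the arrow, N3 bears H3, C6 carries O1 through a double bond, and O2 bears H2. On the right, the former H2 stands on O1 and the former H3 stands on O2. Of the bonds on the list of changes, H3-O2 and O1-H2 form, H3-N3 and O2-H2 break, and C6-O1 drops to a single bond. The water molecule hands H2 over to O1 and takes up H3 from N3, and it leaves the reaction as water again. The ring ends up with a hydroxy group on C6 and with N3 free of hydrogen. All of this is common to the five members.

What differs sits in one place. The group stands on the ring neighbour of C6 other than N3. That ring carbon lies two bonds from O1 and two bonds from N3, by way of C6, and none of the five groups is bonded directly to N3 or to O1. By the atom that ties the group to the ring, the members form three sets: the tert-butyl, trifluoromethyl and acetyl groups are attached through carbon, the methoxy group through oxygen, and the nitro group through nitrogen. Inside the carbon set, the attached carbon bears three methyl groups in tert-butyl, three fluorines in trifluoromethyl, and a doubly bonded oxygen and a methyl group in acetyl. The acetyl and nitro groups share a doubly bonded oxygen on the attached atom. The nitro group alone is drawn with formal charges, a plus on its nitrogen and a minus on one oxygen.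

Two questions are open. How high is the barrier for each member? And which other quantity changes from one member to the next: the energy of the reaction, the positions of the two moving hydrogens, or a charge?

For the energies that now enter, the level here is ωB97M-V/def2-TZVP//B3LYP-D3(BJ)/ma-def2-SVP (with p functions on hydrogen) in a conductor-like polarizable continuum model of water and the kind of energy electronic energy, save where another is named; a barrier is measured from the separated molecules; the geometries were optimised in that medium too. The calculation gives a barrier for the tert-butyl member of 10.7 kcal/mol in electronic energy above the separated molecules at ωB97M-V/def2-TZVP//B3LYP-D3(BJ)/ma-def2-SVP (with p functions on hydrogen) in a conductor-like polarizable continuum model of water. Two pairs of members stand beside it. The barrier in electronic energy above the separated molecules at ωB97M-V/def2-TZVP//B3LYP-D3(BJ)/ma-def2-SVP (with p functions on hydrogen) in a conductor-like polarizable continuum model of water for the trifluoromethyl member, 11.7 kcal/mol, and that for the acetyl member, 11.6 kcal/mol, are about the same. Likewise, the barrier in electronic energy above the separated molecules at ωB97M-V/def2-TZVP//B3LYP-D3(BJ)/ma-def2-SVP (with p functions on hydrogen) in a conductor-like polarizable continuum model of water for the methoxy member, 11.9 kcal/mol, and that for the nitro member, 11.4 kcal/mol, are about the same. The series as a whole spans a range of 1.2 kcal/mol between the lowest and the highest value of the barrier in electronic energy above the separated molecules at ωB97M-V/def2-TZVP//B3LYP-D3(BJ)/ma-def2-SVP (with p functions on hydrogen) in a conductor-like polarizable continuum model of water in the series. Beside it stands a range of 1.7 kcal/mol between the lowest and the highest value of the barrier in electronic energy above the separated molecules at B3LYP-D3(BJ)/ma-def2-SVP (with p functions on hydrogen) in a conductor-like polarizable continuum model of water in the series.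

The first quantity to set next to the barriers is the energy of the reaction itself, the step from the ring with its carbonyl group to the ring with its hydroxy group. In rising order of the reaction energy in electronic energy between the separate, relaxed molecules of the two sides at ωB97M-V/def2-TZVP//B3LYP-D3(BJ)/ma-def2-SVP (with p functions on hydrogen) in a conductor-like polarizable continuum model of water: the acetyl member, 1.2 kcal/mol; the nitro member, 3.1 kcal/mol; the tert-butyl member, 4.9 kcal/mol, and the methoxy member, 5.1 kcal/mol, and the trifluoromethyl member, 5.7 kcal/mol, about the same.

The next questions concern the transition state, where both hydrogens are on their way between two atoms. For what comes now, by bond order is meant the Wiberg bond order in the IAO basis, by charge the IAO charge, at B3LYP-D3(BJ)/ma-def2-SVP (with p functions on hydrogen). Taken along the whole path, the transition state is central in all five members.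

Where does each hydrogen stand at that point? H3 lies between N3 and O2, and the two distances to it come one behind the other. In rising order of the length of H3-N3 at the transition state: the tert-butyl member, 1.19 Å, and the methoxy member, 1.21 Å, about the same; the acetyl member, 1.29 Å; the trifluoromethyl member, 1.39 Å; the nitro member, 1.45 Å. In rising order of the length of H3-O2 at the transition state: the nitro member, 1.11 Å; the trifluoromethyl member, 1.15 Å; the acetyl member, 1.22 Å; the methoxy member, 1.32 Å, and the tert-butyl member, 1.33 Å, about the same. H2 lies between O2 and O1, and the same two views apply to it. In rising order of the length of O2-H2 at the transition state: the nitro member, 1.11 Å; the trifluoromethyl member, 1.15 Å; the acetyl member, 1.25 Å; the methoxy member, 1.38 Å; the tert-butyl member, 1.42 Å. In rising order of the length of O1-H2 at the transition state: the tert-butyl member, 1.08 Å, and the methoxy member, 1.10 Å, about the same; the acetyl member, 1.19 Å; the trifluoromethyl member, 1.31 Å; the nitro member, 1.36 Å.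

Which bond has come further inside a single member? For the group with three methyl carbons, at the transition state of the tert-butyl member, H3-O2 is less advanced than O1-H2, and at the transition state of the tert-butyl member, O2-H2 is further along than H3-N3. With the group attached through oxygen, O1-H2 is further along than H3-O2 at the transition state of the methoxy member, and at the transition state of the methoxy member, H3-N3 is less advanced than O2-H2. The acetyl group gives another picture of the two hydrogens: O1-H2 and H3-O2 are about equally far along at the transition state of the acetyl member, and O2-H2 and H3-N3 are about equally far along at the transition state of the acetyl member. Turning to the group with three fluorines, H3-N3 is further along than O2-H2 at the transition state of the trifluoromethyl member, and at the transition state of the trifluoromethyl member, O1-H2 is less advanced than H3-O2. With the group attached through nitrogen, at the transition state of the nitro member, H3-N3 is further along than O2-H2, and at the transition state of the nitro member, O1-H2 is less advanced than H3-O2. On H2 in that same structure, at the transition state of the nitro member, O1-H2 and O2-H2 are about equally far along.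

The remaining quantity is charge, asked atom by atom across the members. At the atom that gives up H3, the calculation places N3 with a charge of -0.22 e at the transition state of the tert-butyl member, N3 with a charge of -0.25 e at the transition state of the acetyl member and N3 with a charge of -0.29 e at the transition state of the nitro member. At the atom that takes up H2, the optimised structures carry O1 with a charge of -0.50 e at the transition state of the tert-butyl member, O1 with a charge of -0.56 e at the transition state of the trifluoromethyl member and O1 with a charge of -0.53 e at the transition state of the nitro member. The oxygen of the water molecule is the atom that has a share in both transfers, giving up one hydrogen and taking up the other. In rising order of the charge on O2 at the transition state: the tert-butyl member, -0.85 e; the methoxy member, -0.82 e; the acetyl member, -0.72 e; the trifluoromethyl member, -0.64 e; the nitro member, -0.60 e.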